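`CCCCCCOc1ccc2c(c1)CC[C@H](CN(C)C)[C:6]2=[O:7].[IrH+:4]<-1<-2<-3<-45(<-[c]6(C)[c]4([c-]3([c]1(C)[c]26C)C)C)<-[NH2:1]CC[N:3]5S(=O)(=O)c1ccc(C)cc1`

The hexyloxy chain stays on the benzene ring. The ring fused to it keeps its dimethylaminomethyl arm. The ring on the metal keeps its methyl groups, and N3 keeps its sulfonyl group. Now the step itself: `CCCCCCOc1ccc2c(c1)CC[C@H](CN(C)C)[C:6]2=[O:7].[IrH+:4]<-1<-2<-3<-45(<-[c]6(C)[c]4([c-]3([c]1(C)[c]26C)C)C)<-[NH2:1]CC[N:3]5S(=O)(=O)c1ccc(C)cc1>>CCCCCCOc1ccc2c(c1)CC[C@H](CN(C)C)[C@@H:6]2[OH:7].[Ir+:4]<-1<-2<-3<-45([N:3](S(=O)(c6ccc(cc6)C)=O)CC[NH:1]5)<-[c-]5([c]1(C)[c]2([c]3(C)[c]54C)C)C`. In kind, the step is a transfer of two hydrogens, one from iridium and one from nitrogen, to a carbonyl group. What sits on the metal? In the starting complex Ir4 holds pentamethylcyclopentadienyl and a tosylated ethylenediamine. I find H4 on Ir4 and H1 on N1. As drawn, C6-H4 and O7-H1 form, and Ir4-H4 and N1-H1 break. OrbMol v2 (a neural network potential) provided coordinates and energies. The whole is neutral, as the charges drawn on the metal and on its ring cancel. This is one step of the cycle, from a complex taken as formed. At the start and at the end the two drawn molecules form a single complex.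

The forecaster had the structures, the type of step, the method and a remark on the start, and no number. The forecaster read the hydride on Ir4 as electron-rich, fed by the methyl groups on the ring, and took H1 on N1 as acidic, more acidic still with the sulfonyl group on N3 drawing charge away. The forecaster judged the ketone a poor acceptor, as the ether oxygen para to the carbonyl donated through the arene into C6, and it reasoned that the loss of that conjugation on reduction counted against both the barrier and the reaction energy. The forecaster judged that H1 probably already held a hydrogen bond to O7 at the start, which meant the barrier was counted from a bound complex. It pictured a concerted path with the hydride moving first and the proton lagging, and it saw poorly stabilised charge separation in the gas phase. It took the end to be an alcohol hydrogen-bonded to the amido complex, and it weighed the new bonds to carbon and oxygen against the lost carbonyl double bond and the lost metal hydride, which pointed slightly uphill. At the transition state it pictured H4 as still mostly shared between metal and carbon.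

Now the calculation. The hydride still bridges metal and carbon at the saddle point, nearer to carbon, while the proton is on the move. I follow the carbon side first. At the saddle point C6-H4 is 1.26 Å, after the step 1.10 Å. The forecast of 1.50 Å for C6-H4 in the transition state proved 0.24 Å too long. Then the metal side. Ir4-H4 is 1.59 Å before the step and 1.86 Å at the transition state. The guess for Ir4-H4 at the saddle, 1.72 Å, ended up 0.14 Å too short. Now the proton. N1-H1 is 1.02 Å before the step and 1.20 Å in the transition state. The angle N1-H1-O7 is 167° at the saddle point. After the step O7-H1 measures 0.98 Å. The saddle-point length of O7-H1 is left out, as the method fixes it less well. I turn to the carbonyl. O7-C6 is 1.22 Å before the step, 1.32 Å in the transition state and 1.42 Å after the step. The ligand nitrogens come next. Ir4-N1 passes from 2.14 Å before the step to 2.09 Å in the transition structure and to 1.97 Å after the step. At the transition state Ir4-N3 is 2.10 Å; it is 2.14 Å before the step and 2.02 Å after the step. Then the energies. OrbMol v2 aims to copy ωB97M-V/def2-TZVPD, and a small network trained at that level on like steps corrected its electronic energies. Zero-point energy is not part of the electronic energies, and a hydrogen moves in this step. Gas-phase electronic energy is meant, measured from the starting form. I read a 24.1 kcal/mol barrier. Just one starting conformer and arrangement of the partners was followed. For the barrier the forecast was 12.0 kcal/mol, 12.1 kcal/mol too low. The end lies 9.9 kcal/mol above the start. The path also carries a return barrier of 14.2 kcal/mol. The forecast of 3.0 kcal/mol for the end minus the start came out 6.9 kcal/mol too low.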